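`C/[N+:7]([CH2-:6])=[CH:5]/[C:9](C)=O.C[CH:8]=[CH2:4]>>C[N:7]1[CH2:6][CH2:4][C@H:8](C)[C@H:5]1[C:9](C)=O`

`C/[N+:7]([CH2-:6])=[CH:5]/[C:9](C)=O.C[Se][CH:8]=[CH2:4]>>C[Se][C@@H:8]1[C@@H:5]([C:9](C)=O)[N:7](C)[CH2:6][CH2:4]1`

One class holds both reactions shown: taken from left to right as drawn, either one is a 1,3-dipolar cycloaddition of an azomethine ylide to an alkene.

Both the methyl member and the methylseleno member have the one azomethine ylide on the left-hand side. In it, C6 is a methylene end with a negative formal charge, N7 bears a methyl group and a positive formal charge, and C5 is double-bonded to N7 and carries an acetyl group through C9. The partner on the left-hand side is propene in the methyl member and methyl vinyl selenide in the methylseleno member; each has a methylene end, C4, double-bonded to C8. Each right-hand side is a single neutral molecule with a five-membered ring that holds one nitrogen atom. The ring runs N7, C6, C4, C8, C5 and back to N7. The right-hand side has two bonds that the left-hand side lacks, C5-C8 and C6-C4, and no bond is lost between any two atoms. C8-C4 drops to a single bond, N7 carries single bonds alone, and the formal charges on C6 and N7 are gone. The one group changed is the substituent on C8: a methyl group in the methyl member, a methylseleno group, attached through its selenium atom, in the methylseleno member. On both sides it sits directly on C8, an atom whose bonds change; on the right-hand side C8 is a ring carbon bonded to C5 and C4.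

The same structures, those optimised in the gas phase, are used in both media; neither the kind of energy nor the level changes: each number is an electronic reaction energy at B3LYP-D3(BJ)/def2-SVP; lower means more negative or less positive, and a lower member is named only where the two differ by more than 1.0 kcal/mol; both reaction energies are defined alike: the difference between the separate, relaxed molecules of the two sides, with the left-hand side subtracted.

The methyl member's reaction energy in the gas phase amounts to -51.2 kcal/mol, the methylseleno member's to -49.3 kcal/mol; the two differ by 1.9 kcal/mol, with the methyl member the lower.

The reaction energies in a conductor-like polarizable continuum model of acetonitrile are -46.9 kcal/mol (the methyl member) and -45.4 kcal/mol (the methylseleno member); the difference comes to 1.5 kcal/mol, and the lower value belongs to the methyl member.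

The difference, the methylseleno member's reaction energy less the methyl member's, is what a formal exchange would cost or give: the methylseleno member's reaction forwards together with the methyl member's backwards.

The step from the gas phase to the conductor-like model of acetonitrile changes the reaction energy of the methyl member by +4.3 kcal/mol and that of the methylseleno member by +3.9 kcal/mol; with its sign, the difference is +1.9 kcal/mol before and +1.5 kcal/mol after the change, 0.4 kcal/mol apart.

From 354 reactions of this class 381 pairs were formed and counted: by size, reaction energies shift by 4.3 kcal/mol in the median and differences change by 0.5 kcal/mol; eight in ten differences change by no more than 1.0 kcal/mol; of 298 pairs with a lower member in the gas phase, that member is still the lower in the conductor-like model of acetonitrile in 280, the other one in none, and the call is too close in 18; this pair was itself counted.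

For a pair of the class that was not counted, the difference in the gas phase is kept as the estimate in the conductor-like model of acetonitrile, with 1.0 kcal/mol either way covering eight cases out of ten; of the 298 ranked pairs the ranking survives in 280; one reaction energy alone shifts by 4.3 kcal/mol in the median, at least double the 0.5 kcal/mol of a difference; what is measured is the change of medium, not the error of the continuum model.

For this pair the rule is off by 0.4 kcal/mol, a miss within the 1.0 kcal/mol that covers eight pairs in ten; and the methyl member keeps the lower reaction energy from the gas phase to the conductor-like model of acetonitrile.

How often such an estimate holds was counted on some computed cases of the class; for further cases it may hold less often.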